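The groups beside the moving bond come first, and this is the drawing to read them from: `c1(C)c[c:6]([CH3:3])[c:7]([cH:9]c1)-[n:5]1[n:1]cc(C(C)(C)C)[c:4]1[NH:8]C(CN(C)C(=O)Nc1c(C)cccc1)=O`. Around N5-C7, C6 bears a methyl group, C9 bears a hydrogen, C4 bears a nitrogen substituent and N1 is bare. That bond joins a benzene ring, which carries another methyl group opposite C7, to a five-membered pyrazole ring. The nitrogen N8 on C4 belongs to an amide, and from its carbonyl carbon a long chain runs on through a methylene group and a nitrogen bearing a methyl group, then into a urea that ends in a methyl-substituted benzene ring. The ring carbon next to C4 holds a tert-butyl group. The motion is a rotation about the bond between two aromatic rings, through the plane. All the shapes and energies in these notes have one origin. The origin of both energies and geometries is the neural network potential OrbMol v2.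

The drawing leaves plenty open. When the rings pass through one plane, which edge meets which? How far does the twist about N5-C7 go at the top of the climb, and does it come back to where it started? Which contact gets tightest: N8 against H9 on C9, or N1 against H3 on the methyl group of C6? Does the angle at N5 open up, and does the bond N5-C7 stretch? What does the passage cost, and do the minima sit level?

Start with the alignment. In the flat form C4 lines up with C9, and N1 with C6. My notes cover this route alone. A second flat form, C4 beside C6, was left out. Now for the twist. The twist about N5-C7 runs from about 65° before the turn to 7° at the transition state and to about 60° after the turn. The dihedral angle C4-N5-C7-C6 is -174° at the saddle. Next, the contacts on each edge. At the transition state, where C4 meets C9, N8···H9 is down to 2.22 Å. On the edge where N1 faces C6, the closest contact at the saddle point is N1···H3 at 2.48 Å. A note on the method belongs here. The potential approximates ωB97M-V in def2-TZVPD. Then the frame around the bond. The angle C4-N5-C7 runs from 126° before the turn to 132° at the transition state and to 127° after the turn. N5-C7 is 1.44 Å at the transition state, against 1.43 Å before the turn and 1.43 Å after the turn.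

Last come the energies. Numbers mean gas-phase electronic energy, measured from the first minimum. Going from the first minimum up to the saddle point costs a barrier of 11.7 kcal/mol. A single starting conformer stands behind the barrier. The second minimum sits 1.5 kcal/mol above the first. Starting there, the molecule faces a barrier of 10.2 kcal/mol for the way back.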